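The forecaster thought first of a ring contraction, in which a five-membered ring would become a three-membered one. The drawn structures show the frame of that change. In `C[c:7]1[nH][c:2](=O)[n:4](O)[c:5]1O` the carbonyl carbon C2 is bonded to the hydroxyl-bearing nitrogen N4. The methyl-bearing carbon C7 sits on the other side of C5, which carries a hydroxyl group. In `C[C:7]1(/[C:5](O)=[N:4]/O)N[C:2]1=O` the bond N4-C2 breaks and the bond C2-C7 forms. C5 leaves the ring and stands outside it. N4-C5 rises to a double bond and C5-C7 drops to a single bond. The reacting atoms C2, N4, C5 and C7 make up a ring of four atoms at the saddle point.

The forecaster reasoned that cutting the carbonyl carbon from the nitrogen would destroy the amide conjugation of the planar ring. It reasoned that the hydroxyl group on the nitrogen should help the departure only somewhat, and that the nitrogen would still leave as part of a neutral framework. The forecaster argued that the receiving carbon would have to turn from trigonal to quaternary while a three-membered ring closes. The product was expected to be poorer in conjugation and costly to build, so the forecaster expected a steep climb and a transition state that would look like the product. The forecaster pictured a tight saddle point, in which the new carbon-carbon contact would already be short and the old carbon-nitrogen bond would be stretched to a slightly greater length.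

The geometry comes next. The calculation starts from N4-C2 at 1.41 Å at the reactant end of the path and ends with C2-C7 at 1.50 Å at the product end of the path. Between them the saddle point shows lengths of 2.06 Å for C2-C7 and 2.31 Å for N4-C2 at the transition state, with a single imaginary frequency of 339i cm-1. How far has each bond gone at that point? Here by bond order is meant the Wiberg bond order in the IAO basis, by charge the IAO charge. The calculation gives a bond order of 0.29 for C2-C7 at the transition state and a bond order of 0.19 for N4-C2. In terms of progress, C2-C7 has made 31% of its change in bond order, whereas N4-C2 has made 84% of its change in bond order. As for the sequence, along the path C2-C7 lags behind N4-C2, and the path runs in one stage. On the average of the two, the two forming and breaking bonds have made 58% of their change in bond order on average at the transition state. The departing nitrogen is found as N4 with a charge of -0.03 e at the reactant end of the path and then as N4 with a charge of -0.22 e at the transition state.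

The cost of reaching this geometry is the remaining question. For the energies, what follows is electronic energy at B3LYP-D3(BJ)/def2-SVP in the gas phase wherever nothing else is named, with each barrier counted from the minimum at the reactant end of the path. The calculation gives a 68.2 kcal/mol barrier in electronic energy above the minimum at the reactant end of the path at B3LYP-D3(BJ)/def2-SVP in the gas phase. For the step as a whole it gives a reaction energy of 35.7 kcal/mol in electronic energy between the minima at the two ends of the path at B3LYP-D3(BJ)/def2-SVP in the gas phase.

The guesses can now be taken one by one. On the forming bond, the blind forecast of 1.95 Å for C2-C7 at the transition state came out 0.11 Å too short, which counts as a hit. On the breaking bond, the forecast of 2.05 Å for N4-C2 came out 0.26 Å too short. On the height of the climb, the blind forecast of 48.0 kcal/mol for the barrier in electronic energy above the minimum at the reactant end of the path at B3LYP-D3(BJ)/def2-SVP in the gas phase came out 20.2 kcal/mol too low. On the place of the saddle point along the path, the blind forecast that the transition state would be late does not hold: the transition state is central.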